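The drawing, `FC(F)/[CH:1]=[CH:9]\[CH2:5][O:7][CH:4]=[CH2:2]>>FC(F)[C@H:1]([CH2:2][CH:4]=[O:7])[CH:9]=[CH2:5]`, puts a difluoromethyl group on C1, plain hydrogens on every other carbon of the reacting chain, and O7 as the one heteroatom in that chain. As drawn, from left to right, this step is a Claisen-type [3,3]-sigmatropic rearrangement of an allyl vinyl or allyl aryl ether, sulfide or amine.

The reactant is an open-chain ether. On one side, O7 carries a vinyl group, C4 with its terminal methylene C2. On the other side it carries the methylene C5, which is joined to C9, and C9 is double-bonded to C1. That double bond is drawn cis, with C5 and the difluoromethyl group on the same side of it. The two ends of the six-atom chain are C1 and C2, and these are the carbons that get joined. They differ as drawn: C2 is an unsubstituted methylene end, while C1 bears one hydrogen and the difluoromethyl group. The two fluorines stand on the carbon attached to C1, one atom outside the reacting chain, and that carbon keeps its own hydrogen. Neither drawn molecule has a ring.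

C2-C1 forms and O7-C5 breaks. C4-O7 rises to a double bond, and C5-C9 rises to a double bond. C2-C4 drops to a single bond, and C9-C1 drops to a single bond. At the saddle point the reacting atoms C1, C2, C4, O7, C5 and C9 form a ring of six atoms, in a chair shape.

The product is an aldehyde with a terminal vinyl group. New in it are the carbonyl at C4, the alkene end at C5, and a stereocentre at C1, drawn with one defined configuration and bearing four different groups.

Barriers from the reactant at its lowest located minimum, in electronic energy, in the gas phase, on geometries optimised at B3LYP-D3(BJ)/def2-SVP. 28.4 kcal/mol at B3LYP-D3(BJ)/def2-SVP, 33.1 kcal/mol at ωB97M-V/def2-TZVP: this step's barrier moves by +4.7 kcal/mol between the two. In its class, 2,091 steps computed alike, the same change comes to +6.1 kcal/mol in the median and to between +4.8 kcal/mol and +7.6 kcal/mol in eight of ten: this step lies under the lower end of that span. What to allow for on a next step of this class computed alike: 1.5 kcal/mol around the barrier at B3LYP-D3(BJ)/def2-SVP with the class's median added, as in eight of ten or more of these steps. For this step too the sum came within the allowance: 34.5 kcal/mol, 1.4 kcal/mol from its barrier at ωB97M-V/def2-TZVP.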